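For the step `c1n[cH:9][n:4][n:6][cH:7]1.c1cncc(C[C:8]#[CH:3])c1>>c1cncc(C[c:8]2[cH:7]cn[cH:9][cH:3]2)c1.[N:6]#[N:4]`, which bonds are new on the product side, which are gone, and what sits at the reacting atoms?

In the triazine `c1[cH:7][n:6][n:4][cH:9]n1`, C7 and C9 each carry one hydrogen. C7 has N6 and a ring carbon bearing one hydrogen as its neighbours, and C9 has N4 and the third ring nitrogen as its neighbours. In the alkyne `[CH:3]#[C:8]Cc1cccnc1`, C3 is the terminal carbon and carries one hydrogen, and C8 carries a methylene group. That methylene group links C8 to a pyridine ring, at a ring carbon with one further carbon between it and the ring nitrogen.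

The step drawn here, read from left to right, is a Diels-Alder reaction of a triazine or pyridazine with an alkyne in which dinitrogen leaves in the same kinetic step.

From the saddle point the path followed at this level leads down to the aromatic ring and dinitrogen; at the bicyclic adduct's geometry, far below the saddle point, it crosses a nearly flat shelf, falling only a little, without stopping at a minimum: on this path cycloaddition and loss of dinitrogen are one step.

The product side holds two molecules: `c1cncc(C[c:8]2[cH:7]cn[cH:9][cH:3]2)c1`, two pyridine rings joined through one methylene group, and `[N:6]#[N:4]`, dinitrogen. The six-membered ring new in `c1cncc(C[c:8]2[cH:7]cn[cH:9][cH:3]2)c1` runs from C8 to C7, on to the ring carbon that bears one hydrogen, to the nitrogen that was the third ring nitrogen of the triazine, to C9, to C3 and back to C8. Its nitrogen stands three bonds from C8 in either direction. C7-C8 and C9-C3 are the new bonds, and each joins a carbon of the alkyne to a carbon of the triazine. C7-N6 and N4-C9 are gone. N6 and N4, bonded to each other in the triazine, are the two atoms of `N#N`. C8-C3, drawn triple in the alkyne, is drawn as a ring bond of the new pyridine.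

The geometries come from B3LYP-D3(BJ)/def2-SVP and stay the same at both levels; each reaction energy is taken between the separate, relaxed molecules of the two sides; the energies are electronic, in the gas phase.

For this step the calculation gives a reaction energy of -96.4 kcal/mol at B3LYP/def2-SVP and of -99.9 kcal/mol at B3LYP-D3(BJ)/def2-SVP: the reaction energy shifts by -3.5 kcal/mol.

For this class (296 counted steps), the median shift is -4.1 kcal/mol and eight of ten fall between -5.8 kcal/mol and -3.1 kcal/mol; among those counted, this step lies inside that span.

Given a further step of the class, take 4.1 kcal/mol off its reaction energy at B3LYP/def2-SVP to estimate the one at B3LYP-D3(BJ)/def2-SVP, give or take 1.7 kcal/mol, as far as that span reaches from the median; the margin tells how well the one level can stand in for the other in this class, not how accurate either is.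

Applied to this step, the rule turns -96.4 kcal/mol into -100.5 kcal/mol (less 4.1 kcal/mol); the calculation at B3LYP-D3(BJ)/def2-SVP has -99.9 kcal/mol; the difference, 0.6 kcal/mol, is inside the margin; the rule aside, 3.5 kcal/mol separates the value at B3LYP/def2-SVP from the value at B3LYP-D3(BJ)/def2-SVP.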